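What becomes of each molecule and each bond in the step `COC(OC)[C@:6]1(C(F)(F)F)[CH2:9][C:1](=O)[O:2]1>>COC(OC)[C:6](C(F)(F)F)=[O:2].O=[C:1]=[CH2:9]`?

As drawn, from left to right, this step is a [2+2] cycloreversion of a beta-lactone to a ketene and a carbonyl compound.

C6 carries a trifluoromethyl group and a dimethoxymethyl group, whose acetal carbon bears two methoxy groups and one hydrogen. C9 is a methylene carbon lying between C6 and C1. C1 is the carbonyl carbon of the lactone, and O2 is the ring oxygen that bridges C1 and C6. The reactant `COC(OC)[C@:6]1(C(F)(F)F)[CH2:9][C:1](=O)[O:2]1` is a single molecule built on a four-membered lactone ring. The product side holds two molecules. One is `COC(OC)[C:6](=[O:2])C(F)(F)F`, a trifluoromethyl ketone in which C6, the stereocentre of the reactant, is the carbonyl carbon and O2 the carbonyl oxygen. The other is ketene, `[CH2:9]=[C:1]=O`, with C1 at its centre, C9 as its methylene end, and the exocyclic oxygen of the lactone as its oxygen. Two bonds break, C9-C6 and O2-C1, and no pair of atoms unbonded in the reactant becomes bonded. These two bonds are opposite edges of the ring, so the ring separates into two two-atom fragments: C6 with O2, and C9 with C1. C9-C1, single in the lactone, rises to a double bond in ketene, and C6-O2, single in the lactone, rises to a double bond in the ketone.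

Throughout this class one molecule becomes two; a reaction energy here is the product side's energy less the reactant side's, taken between the separate, relaxed molecules of the two sides; geometries, harmonic frequencies and energies are all computed at B3LYP-D3(BJ)/def2-SVP in the gas phase; free energies are for ideal gases at 298.15 K, each species at 1 atm. The correction of this step is -17.8 kcal/mol: its reaction energy is 40.0 kcal/mol in electronic energy and 22.2 kcal/mol in free energy. One molecule ends as two, so vibration has turned into free motion: the entropy term alone comes to -14.1 kcal/mol; the rest of the correction, -3.7 kcal/mol, is zero-point energy and thermal enthalpy. Over 8,144 computed steps of every class in which one molecule becomes two (up to 24 non-hydrogen atoms), -15.1 kcal/mol is the median correction, and from -17.1 kcal/mol to -13.3 kcal/mol lie four in five; for a similar step of a class not counted here: take 15.1 kcal/mol off its electronic reaction energy; margin 2.0 kcal/mol. The margin is too narrow for some kinds of splitting, though, which take off about 18 kcal/mol. Set apart as this class, 167 counted steps show a median correction of -17.5 kcal/mol, with -18.4 kcal/mol to -16.9 kcal/mol for four in five; the step told here stands inside that range. On a further step of the class the estimate of the reaction energy in free energy is its electronic reaction energy less 17.5 kcal/mol, give or take 0.9 kcal/mol, that range's farthest reach from its median; both margins are on the correction between the two kinds of energy, neither on the level's own error. The coarser rule, worked on this step, gives 24.9 kcal/mol where the calculation has 22.2 kcal/mol: 2.7 kcal/mol apart, outside the coarser rule's margin of 2.0 kcal/mol. By the class's median, 40.0 kcal/mol less 17.5 kcal/mol, the estimate for this step is 22.5 kcal/mol: a gap of 0.3 kcal/mol to the computed 22.2 kcal/mol, inside the class's margin of 0.9 kcal/mol; on this step the class's rule is the closer of the two.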